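For the step `O=C1CC[N+:8](=[CH2:4])[N-:5]1.c1csc([C:2]#[CH:6])c1>>O=C1CC[N:8]2[CH2:4][C:2](c3cccs3)=[CH:6][N:5]12`, how long are the forming bonds at the transition state, what does that transition state look like, and how high is the barrier?

On seeing the structures the forecaster thought of a dipole tied into a ring, one that would run from the methylene carbon C4 through the positively charged ring nitrogen N8 to N5. As drawn, from left to right, this step is a 1,3-dipolar cycloaddition of an azomethine imine to an alkyne. Partner A is `[CH2:4]=[N+:8]1CCC(=O)[N-:5]1`, which bears C4, N5 and N8, and partner B is `[CH:6]#[C:2]c1cccs1`, which bears C2 and C6. As drawn, C4 is joined to N8 by a double bond, N5 carries the formal negative charge and stands next to the ring carbonyl group, and N5 and N8 are bonded to each other in the ring. Two methylene groups link N8 to the carbonyl carbon. In partner B the thiophene ring stands on C2, and C6 is the terminal carbon of the triple bond, bearing hydrogen. Two bonds form, C4-C2 and N5-C6. In the product C4 and N8 are joined by a single bond, and C2 and C6 by a double bond.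

The forecaster reasoned that the carbonyl group would drain electron density from N5 and make the dipole fairly electron-poor. It thought the thiophene ring would donate into the triple bond, and it pictured C6 as the more electrophilic end of the alkyne. The forecaster judged N5 to be the most nucleophilic atom of the dipole, and it expected N5-C6 to be the more advanced of the two forming bonds. C4-C2 was thought to lag, at a carbon that should be stabilized by conjugation with the thiophene ring. From this picture the forecaster guessed a distance for each forming bond, with N5-C6 the shorter of the two. The forecaster reasoned that a strongly exothermic step should push the transition state toward the reactant side, but it judged the partial bonding to be substantial and concluded that the transition state would be central. The forecaster guessed a barrier above the pre-reaction complex for a terminal aryl alkyne and a dipole deactivated by its carbonyl group.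

The optimised saddle point has C4-C2 measuring 2.30 Å at the transition state. The forecast of 2.35 Å for C4-C2 turned out 0.05 Å too long, which counts as a hit. At the nitrogen end of the new ring, the same structure shows N5-C6 measuring 2.14 Å. The forecast of 2.20 Å for N5-C6 turned out 0.06 Å too long, which counts as a hit. For comparison stand C4-C2 measuring 1.53 Å at the product end of the path and N5-C6 measuring 1.38 Å.

How far has the bonding come? By bond order is meant the Wiberg bond order in the IAO basis, by charge the IAO charge, at B3LYP-D3(BJ)/def2-SVP. In the calculation the saddle point has a bond order of 0.30 for C4-C2 at the transition state and a bond order of 0.31 for N5-C6. The multiple bonds of the two partners stand at a bond order of 1.42 for C4-N8 and a bond order of 2.39 for C2-C6. The path runs in one stage. C4-C2 has covered 30% of the way to its product bond order at the transition state, and N5-C6 has covered 28% of the way to its product bond order. The two forming bonds have made 29% of their change in bond order on average. The blind forecast that the transition state would be central does not hold: this is an early transition state.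

Turning to the frontier orbitals, the gap from the HOMO of partner B to the LUMO of partner A at B3LYP-D3(BJ)/def2-SVP, 4.6 eV, is smaller than the gap from the HOMO of partner A to the LUMO of partner B at B3LYP-D3(BJ)/def2-SVP, 5.0 eV. As for the charge between the partners, partner A has given up 0.07 e of charge at the transition state, and partner B has taken up 0.07 e of charge at the transition state.

On the energies, unless something else is named, barriers are counted from the complex of the two partners and given in electronic energy, in the gas phase, at ωB97M-V/def2-TZVP//B3LYP-D3(BJ)/def2-SVP. The step as a whole comes with a reaction energy of -52.0 kcal/mol in electronic energy between the minima at the two ends of the path at ωB97M-V/def2-TZVP//B3LYP-D3(BJ)/def2-SVP in the gas phase. Distortion has its price: the electronic distortion energy of partner B at B3LYP-D3(BJ)/def2-SVP in the gas phase, 12.2 kcal/mol, is larger than that of partner A, 10.4 kcal/mol. Set against it stands an electronic interaction energy of -16.9 kcal/mol between the two distorted partners at the transition state at B3LYP-D3(BJ)/def2-SVP in the gas phase. For the height of the barrier, one set of structures, the saddle point and the minima on both sides as optimised at B3LYP-D3(BJ)/def2-SVP, gives a barrier in electronic energy above the complex of the two partners in the gas phase of 14.5 kcal/mol at B3LYP-D3(BJ)/def2-SVP, 14.4 kcal/mol at B3LYP-D3(BJ)/6-31G(d), 17.0 kcal/mol at M06-2X/6-311+G(d,p), 16.1 kcal/mol at ωB97X-D/def2-SVP and 17.0 kcal/mol at ωB97M-V/def2-TZVP. The blind forecast of 18.5 kcal/mol for the barrier in electronic energy above the complex of the two partners at ωB97M-V/def2-TZVP//B3LYP-D3(BJ)/def2-SVP in the gas phase turned out 1.5 kcal/mol too high, which counts as a hit.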